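In `[H]/[N:5]=[C:6](/C)N` the carbon C6 is doubly bonded to the nitrogen N5, which bears one hydrogen, and C6 also carries a methyl group and an amino group. In `N[CH:1]=[O:4]` the carbon C1 is doubly bonded to the oxygen O4 and carries one hydrogen and an amino group. The product `C[C:6]1(N)[O:4][CH:1](N)[NH:5]1` contains both molecules. Read off the drawn structures, two bonds are new: N5-C1 forms and C6-O4 forms. Within each partner the double bond gives way: C1-O4 drops to a single bond, and C6-N5 drops to a single bond. No atom leaves, and the hydrogen on N5 stays where it is. At the saddle point the reacting atoms C1, O4, C6 and N5 form a ring of four atoms.

The saddle point and the minima on both sides of it were optimised once, and each further level is a single point on those structures. For the energies, the level is B3LYP-D3(BJ)/def2-SVP in the gas phase and the energies are given in electronic energy, unless something else is named; a barrier is counted from the separated molecules. How high is the climb from the two separated molecules to this four-membered arrangement, and how does the number move when the level is changed while the structures are kept?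

At the level of the geometries the calculation gives a 35.5 kcal/mol barrier in electronic energy above the separated molecules at B3LYP-D3(BJ)/def2-SVP in the gas phase. The next level in line gives a 40.1 kcal/mol barrier in electronic energy above the separated molecules at B3LYP/def2-SVP//B3LYP-D3(BJ)/def2-SVP in the gas phase. With the third level the calculation gives a 36.3 kcal/mol barrier in electronic energy above the separated molecules at M06-2X/def2-TZVP//B3LYP-D3(BJ)/def2-SVP in the gas phase. The fourth level yields a 34.7 kcal/mol barrier in electronic energy above the separated molecules at ωB97M-V/def2-TZVP//B3LYP-D3(BJ)/def2-SVP in the gas phase.

The differences against the level of the geometries come next, in the same order of levels. According to the calculation, set against B3LYP-D3(BJ)/def2-SVP, B3LYP/def2-SVP//B3LYP-D3(BJ)/def2-SVP raises the barrier, counted from the separated molecules, by 4.6 kcal/mol, both in electronic energy in the gas phase. For the third level, set against B3LYP-D3(BJ)/def2-SVP, M06-2X/def2-TZVP//B3LYP-D3(BJ)/def2-SVP moves the barrier, counted from the separated molecules, by 0.8 kcal/mol, which counts as about the same, both in electronic energy in the gas phase. For the fourth level, set against B3LYP-D3(BJ)/def2-SVP, ωB97M-V/def2-TZVP//B3LYP-D3(BJ)/def2-SVP moves the barrier, counted from the separated molecules, by 0.8 kcal/mol, which counts as about the same, both in electronic energy in the gas phase.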